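`C[C:6](=[O:2])[N:3](C1CC1)[SiH3:7]`

Notes to self on this one. N3 carries a cyclopropyl group and a silyl group, the silicon Si7 having three hydrogens, and N3 is also bonded to C6, which bears a methyl group and a double bond to O2: `C[C:6](=[O:2])[N:3](C1CC1)[SiH3:7]>>C/[C:6]([O:2][SiH3:7])=[N:3]\C1CC1`. The step drawn here, read from left to right, is a 1,3-shift of a silyl group from nitrogen to oxygen. The left-hand molecule is an amide with no hydrogen on its nitrogen, and O2 is a carbonyl oxygen with C6 as its one neighbour. The right-hand molecule is a silyl imidate. Si7-O2 is the new bond on the product side, and Si7-N3 is gone. N3-C6 rises to a double bond, and C6-O2 drops to a single bond. In the product O2 stands between C6 and Si7, with two neighbours, and N3 has two neighbours as well, C6 and the ring carbon of the cyclopropyl group. Each reaction energy is taken between the reactant and the product, each at its lowest located minimum; the comparison is of electronic energies in the gas phase; the two levels differ in how the energy is computed, not in the structures: the geometries are those of B3LYP-D3(BJ)/def2-SVP. The reaction energy of this step is 4.0 kcal/mol at B3LYP-D3(BJ)/def2-SVP, 2.5 kcal/mol at B3LYP-D3(BJ)/def2-TZVP: the reaction energy shifts by -1.5 kcal/mol. In this class, with 198 steps counted, the shift has its median at -1.7 kcal/mol; -2.3 kcal/mol to -1.5 kcal/mol holds eight of ten; this step is among those counted and lies at the upper end of that span. For a further step of this class, the estimate of the reaction energy at B3LYP-D3(BJ)/def2-TZVP is the value at B3LYP-D3(BJ)/def2-SVP less 1.7 kcal/mol, with a margin of 0.6 kcal/mol, that span's farthest reach from its median; the margin is on the shift between the two levels alone, not on how accurate either level is. This step by the rule: 4.0 kcal/mol less 1.7 kcal/mol comes to 2.3 kcal/mol; the calculation at B3LYP-D3(BJ)/def2-TZVP has 2.5 kcal/mol, 0.2 kcal/mol away, inside the margin.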